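Here is the step: `N#Cc1cccc([N:1]=[N+:3]=[N-:8])c1.FC(F)(F)OC[C:6]#[CH:2]>>N#Cc1cccc(-[n:1]2[n:3][n:8][cH:2][c:6]2COC(F)(F)F)c1`. I name the bonds at once. N1-C6 forms and N8-C2 forms. No bond breaks in the drawing. N3-N8 and C6-C2 stay joined, and each of them enters the new ring. N1, N3 and N8 make up the chain of three nitrogens. N1 carries the benzene ring with the cyano group. C6 carries the methylene group, which leads through oxygen to the trifluoromethyl group. C2 carries the hydrogen. The product holds a five-membered ring with three nitrogens in a row.

The step drawn here, read from left to right, is a 1,3-dipolar cycloaddition of an azide to an alkyne.

Now my questions. How high is the barrier? Which kind of energy am I quoting? Where does my count begin? I take them one at a time.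

I fix my convention here: the setting, unless another is named: electronic energy, ωB97M-V/def2-TZVP//B3LYP-D3(BJ)/def2-SVP, the gas phase, with a barrier measured from the separated molecules. On that footing the calculation finds a barrier that comes to 17.7 kcal/mol above the separated molecules, in electronic energy at ωB97M-V/def2-TZVP//B3LYP-D3(BJ)/def2-SVP in the gas phase.

I go through the kinds of energy in turn. Zero-point energy is the vibrational energy that a molecule retains even at absolute zero. With that term included, I write down a barrier that comes to 18.3 kcal/mol above the separated molecules, in electronic energy with zero-point energy at ωB97M-V/def2-TZVP//B3LYP-D3(BJ)/def2-SVP in the gas phase. Enthalpy comes next, and I note a barrier that comes to 18.0 kcal/mol above the separated molecules, in enthalpy at ωB97M-V/def2-TZVP//B3LYP-D3(BJ)/def2-SVP in the gas phase.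

Free energy is the next stop. I take the harmonic treatment and get a barrier that comes to 31.1 kcal/mol above the separated molecules, in free energy (harmonic, 1 atm) at ωB97M-V/def2-TZVP//B3LYP-D3(BJ)/def2-SVP in the gas phase. I keep that treatment and change the standard state, which gives a barrier that comes to 29.2 kcal/mol above the separated molecules, in free energy (harmonic, 1 M) at ωB97M-V/def2-TZVP//B3LYP-D3(BJ)/def2-SVP in the gas phase. I switch the low modes and return to the pressure standard, and I find a barrier that comes to 32.6 kcal/mol above the separated molecules, in free energy (low modes after Grimme, 1 atm) at ωB97M-V/def2-TZVP//B3LYP-D3(BJ)/def2-SVP in the gas phase. I change the standard state once again and reach a barrier that comes to 30.7 kcal/mol above the separated molecules, in free energy (low modes after Grimme, 1 M) at ωB97M-V/def2-TZVP//B3LYP-D3(BJ)/def2-SVP in the gas phase.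

That leaves the starting point. The two partners can form a complex, and that minimum stands at the reactant end of the path. How far apart do my two zeros lie? Counted from the complex of the two partners the barrier in electronic energy at B3LYP-D3(BJ)/def2-SVP in the gas phase is 8.5 kcal/mol higher than counted from the separated molecules. One caution: in a basis of this size each partner borrows the other's basis functions once the two are close, which lowers the complex and the transition state by a few kcal/mol against the separated molecules (basis-set superposition).

The saddle point stands at a barrier that comes to 23.8 kcal/mol above the complex of the two partners, in electronic energy at ωB97M-V/def2-TZVP//B3LYP-D3(BJ)/def2-SVP in the gas phase.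

Where does the step lead? The path closes with a reaction energy that comes to -62.9 kcal/mol between the minima at the two ends of the path, in electronic energy at B3LYP-D3(BJ)/def2-SVP in the gas phase. The step ends with a reaction energy that comes to -65.6 kcal/mol between the minima at the two ends of the path, in electronic energy at ωB97M-V/def2-TZVP//B3LYP-D3(BJ)/def2-SVP in the gas phase.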